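The ring of atoms in which the bonds change is contained in this reaction: `CO/[CH:9]=[CH:7]/[CH:8]=[CH:6]/C.N#C[C:3]#[CH:2]>>CO[C@@H:9]1[CH:7]=[CH:8][C@H:6](C)[CH:2]=[C:3]1C#N`. The step drawn here, read from left to right, is a Diels-Alder reaction with an alkyne as the dienophile. At the saddle point the reacting atoms form a ring of six: C9, C7, C8, C6, C2 and C3, in that order around the ring.

Four of those atoms come from the diene, an open chain in which C9 is double-bonded to C7, C7 is singly bonded to C8, and C8 is double-bonded to C6. Both double bonds are drawn trans. C9, one end of the diene, carries a methoxy group and one hydrogen. C6, the other end, carries a methyl group and one hydrogen. C7 and C8 each carry one hydrogen.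

The other two atoms come from the alkyne, where C2 and C3 are joined by a triple bond. C2 carries one hydrogen and C3 carries a cyano group.

Two new bonds form, C6-C2 and C9-C3, each joining one end of the diene to one carbon of the alkyne. The pairing is the one drawn: methyl-bearing C6 bonds to hydrogen-bearing C2, and methoxy-bearing C9 bonds to cyano-bearing C3. C7-C9 and C6-C8 each drop to a single bond, and C8-C7 rises to a double bond. C2-C3, a triple bond in the alkyne, is a double bond in the product.

New in the product is a six-membered carbon ring holding those two double bonds. C9 and C6 are now saturated ring carbons and stereocentres, with the configurations as drawn: C9 bears the methoxy group and a hydrogen, C6 the methyl group and a hydrogen.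

In this class two molecules meet at the saddle point; level, geometries and harmonic frequencies: B3LYP-D3(BJ)/def2-SVP, gas phase; both barriers count from the separated molecules. The energy that vibrations keep at absolute zero, the zero-point energy, differs between starting point and saddle point: that difference is added. 9.3 kcal/mol in electronic energy, 10.5 kcal/mol with zero-point energy: a correction of +1.2 kcal/mol. 78 reactions of the class are counted: their median correction is +1.0 kcal/mol, and four of five run from +0.6 kcal/mol to +1.2 kcal/mol. Adding 1.0 kcal/mol to the electronic barrier of each of these reactions gave the one with zero-point energy to within 0.4 kcal/mol in at least four cases in five: the margin to keep. Here: 9.3 kcal/mol plus 1.0 kcal/mol makes 10.3 kcal/mol, against 10.5 kcal/mol computed: 0.2 kcal/mol apart, inside the margin. B3LYP-D3(BJ)/def2-SVP puts this step's electronic barrier too low: on the same geometries ωB97M-V/def2-TZVP gives 16.7 kcal/mol.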